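`FC(F)(F)[N+:7](=[O:5])[O-:4].C[C:9]#[CH:1]`

At the saddle point of this step the reacting atoms form a ring of five atoms: C1, C9, O4, N7 and O5. The two molecules that meet are the nitro compound `[O:5]=[N+:7]([O-:4])C(F)(F)F`, whose N7 carries the trifluoromethyl group and the oxygens O4 and O5, and the alkyne `[CH:1]#[C:9]C`, whose C9 carries the methyl group and whose C1 carries a hydrogen. Two bonds form, O5-C1 and O4-C9. O5-N7 drops to a single bond, and C1-C9 drops to a double bond. The product `C[C:9]1=[CH:1][O:5][N:7](C(F)(F)F)[O:4]1` is a five-membered ring in which N7 bears the trifluoromethyl group and both oxygens.

The saddle point and the minima on both sides were optimised at B3LYP-D3(BJ)/def2-SVP in the gas phase; every other level named here is a single point on those geometries. How high is the barrier at the level that located the structures? What do the other levels give on the very same structures, and how far do their numbers lie from the first?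

To set the terms, barriers are counted from the separated molecules; unless something else is named they are given in electronic energy, in the gas phase, at B3LYP-D3(BJ)/def2-SVP. The step at the geometry's own level comes with an 18.4 kcal/mol barrier in electronic energy above the separated molecules at B3LYP-D3(BJ)/def2-SVP in the gas phase. A single point on those structures brings a 25.1 kcal/mol barrier in electronic energy above the separated molecules at M06-2X/def2-TZVP//B3LYP-D3(BJ)/def2-SVP in the gas phase. The next single point, on the same structures again, yields a 27.2 kcal/mol barrier in electronic energy above the separated molecules at ωB97X-D/def2-TZVP//B3LYP-D3(BJ)/def2-SVP in the gas phase.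

Now the two ends of the step, the separate reactants and the ring product. The geometry's own level assigns them a -29.9 kcal/mol reaction energy in electronic energy between the separate, relaxed molecules of the two sides at B3LYP-D3(BJ)/def2-SVP in the gas phase. The first single point assigns a -33.8 kcal/mol reaction energy in electronic energy between the separate, relaxed molecules of the two sides at M06-2X/def2-TZVP//B3LYP-D3(BJ)/def2-SVP in the gas phase. The second assigns a -28.1 kcal/mol reaction energy in electronic energy between the separate, relaxed molecules of the two sides at ωB97X-D/def2-TZVP//B3LYP-D3(BJ)/def2-SVP in the gas phase.

What remains is the gap between each single-point barrier and the barrier at the geometry's own level, taken in the order used above. For the first of these two levels, going from B3LYP-D3(BJ)/def2-SVP to M06-2X/def2-TZVP//B3LYP-D3(BJ)/def2-SVP, in electronic energy in the gas phase, raises the barrier, counted from the separated molecules, by 6.7 kcal/mol. For the second, going from B3LYP-D3(BJ)/def2-SVP to ωB97X-D/def2-TZVP//B3LYP-D3(BJ)/def2-SVP, in electronic energy in the gas phase, raises the barrier, counted from the separated molecules, by 8.8 kcal/mol.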